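What happens to the bonds in the step `FC(F)(F)C[C:1](=[O:4])[CH2:6][SiH3:8]>>FC(F)(F)C[C:1]([O:4][SiH3:8])=[CH2:6]`, and what barrier belongs to it? Si8-O4 has to be made and Si8-C6 has to be broken. As drawn, from left to right, this step is a 1,3-shift of a silyl group from carbon to oxygen. The reactant is a ketone: C1 carries the double bond to O4, and its two carbon neighbours are C6 and a methylene carbon that links C1 to the trifluoromethyl group. C6 is a methylene carbon bearing the silyl group, whose silicon, Si8, carries three hydrogens. O4 is bonded to C1 alone. In the product, Si8-O4 is the new bond, C1-O4 drops to a single bond and C6-C1 rises to a double bond, and C6 is now a bare methylene end.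

The geometries come from B3LYP-D3(BJ)/def2-SVP; the barriers, electronic energies in the gas phase, count from the reactant at its lowest located minimum. Between B3LYP-D3(BJ)/def2-SVP and ωB97M-V/def2-TZVP this step's barrier moves by -4.3 kcal/mol: from 32.3 kcal/mol to 28.0 kcal/mol. The 169 steps of its class computed alike show -3.5 kcal/mol in the median for that change, eight of ten between -4.1 kcal/mol and -2.6 kcal/mol: this step lies under the lower end of that span. To estimate the barrier at ωB97M-V/def2-TZVP of a next step computed alike, take its barrier at B3LYP-D3(BJ)/def2-SVP, add the median of the class and keep 0.9 kcal/mol as allowance; eight of ten or more of the counted steps lay inside. Left as it stands, this step's 32.3 kcal/mol at B3LYP-D3(BJ)/def2-SVP lies 4.3 kcal/mol from its barrier at ωB97M-V/def2-TZVP; the sum with the median, 28.8 kcal/mol, is 0.8 kcal/mol off, within the allowance; the allowance is the longer of the span's two sides from the median, so a step beyond the end nearer the median can still lie within the allowance. This step is not among the 169 steps counted.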